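In `C/[N+:1]([CH2-:10])=[CH:4]/[C:3](C)=[O:8].COC(=O)O[CH:5]=[CH2:2]>>COC(=O)O[C@@H:5]1[CH2:10][N:1](C)[C@H:4]([C:3](C)=[O:8])[CH2:2]1`, the bonds to be made are C4-C2 and C10-C5, and no bond is drawn as broken outright: C2-C5 and N1-C4 each drop to a single bond. As drawn, from left to right, this step is a 1,3-dipolar cycloaddition of an azomethine ylide to an alkene. The middle atom of the ylide is N1, which bears a methyl group and the formal positive charge, with a double bond to C4 and a single bond to C10. C10 is a methylene carbon carrying the formal negative charge. C4 bears one hydrogen and an acetyl group, whose carbonyl carbon is C3 and whose oxygen is O8. The alkene is a vinyl carbonate: C5 bears one hydrogen and the methoxycarbonyloxy group, and C2 is the unsubstituted methylene end. The saddle point treated here is exo, with methoxycarbonyloxy as the reference group, and has the acetyl carbonyl turned s-cis to the reacting N1-C4 double bond. The product contains a new five-membered ring of N1, C4, C2, C5 and C10, in which N1 is a neutral amine nitrogen that keeps its methyl group. C4 now bears the acetyl group as a ring stereocentre, and C5 bears the methoxycarbonyloxy group as a second one. Harmonic frequencies, geometries and energies all come from B3LYP-D3(BJ)/def2-SVP; ideal gases, 1 atm each, 298.15 K; both barriers are heights above the separated molecules; throughout this class two molecules meet at the saddle point. A Gibbs free energy of activation adds to the electronic barrier the changes in zero-point energy, thermal enthalpy and, times minus the temperature, entropy. This step has an electronic barrier of 2.0 kcal/mol; in free energy it stands at 16.2 kcal/mol: a correction of +14.2 kcal/mol. Two molecules become one unit at the saddle point, so free motion turns into vibration: the entropy term alone comes to +13.5 kcal/mol. The corrections of 170 counted steps of the class have a median of +14.3 kcal/mol; four fifths lie from +13.3 kcal/mol to +15.2 kcal/mol; the step told here lies inside that range. With only the electronic barrier of a further step in hand: add 14.3 kcal/mol, keep 1.0 kcal/mol as margin; at least four of five counted steps lay inside. Applied here the rule yields 16.3 kcal/mol, the calculation 16.2 kcal/mol; that leaves 0.1 kcal/mol, which is inside the margin.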